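Look at the step as drawn, and start with the groups around its reacting atoms: `CO[C:6](=[O:2])[CH-:1][N+:9]#[C:3]c1ccccc1F>>CO[c:6]1[o:2][c:3](-c2ccccc2F)[n:9][cH:1]1`. As drawn, from left to right, this step is a ring closure of a C-acyl nitrile ylide to an oxazole.

What sits at C3? A fluorophenyl group, with its fluorine on the ring carbon ortho to the carbon that carries C3, and C3 is joined to N9 by a triple bond. What sits at the other end of the molecule? A methyl ester group, whose carbonyl carbon is C6 and whose carbonyl oxygen is O2; C6 also carries the methoxy group. Between N9 and C6 stands C1, which bears one hydrogen.

Where are the charges on the left? You find a formal negative charge on C1 and a formal positive charge on N9, in one open-chain molecule.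

And on the right? One neutral molecule with no formal charges, built on a five-membered ring.

Which bond is new? C3-O2 forms, and this bond closes the ring. Which bonds are gone? None breaks in the drawing. What you do see is a shift in drawn bond order. C6-O2 drops to a single bond. C1-C6 rises to a double bond. C3-N9, triple on the left, is double in the drawn ring on the right.

Each reaction energy is the difference between the reactant and the product, each at its lowest located minimum: what the product side has, less what the reactant side has; throughout this class one molecule becomes another; energies, geometries and harmonic frequencies alike come from B3LYP-D3(BJ)/def2-SVP, gas phase. This step's reaction energy is -22.3 kcal/mol in electronic energy and -20.2 kcal/mol with zero-point energy: a correction of +2.1 kcal/mol. Zero-point energy is what vibrations hold even at absolute zero, and the correction is its change from the reactant side to the product side; as many molecules leave as entered, and what changes is how stiff the vibrations are. Class aside, over 17,607 computed steps in which one molecule becomes another, none larger than 26 non-hydrogen atoms, the median correction is 0.0 kcal/mol, four in five from -0.9 kcal/mol to +1.9 kcal/mol; a step of an unknown class can go by the rule by the count of molecules: its electronic reaction energy alone, with a margin of 1.9 kcal/mol. Narrowed to this class (54 counted steps) the median correction is +2.2 kcal/mol and four in five fall between +1.8 kcal/mol and +2.5 kcal/mol; this step's own correction lies inside that range. Knowing the class sharpens the estimate: add 2.2 kcal/mol to the electronic reaction energy of a further step to reach the one with zero-point energy, margin 0.4 kcal/mol, and at least four in five of the counted corrections lie that near the median; a margin here is on the correction alone, not on the reaction energy's own accuracy. This step by the count of molecules: -22.3 kcal/mol unchanged, against -20.2 kcal/mol from the calculation, a gap of 2.1 kcal/mol, outside the count's margin of 1.9 kcal/mol. The class's rule, worked likewise: -22.3 kcal/mol plus 2.2 kcal/mol gives -20.1 kcal/mol, and that lies 0.1 kcal/mol from the computed -20.2 kcal/mol, inside the class's margin of 0.4 kcal/mol; the nearer estimate is the class's. B3LYP-D3(BJ)/def2-SVP puts this step's electronic reaction energy too high: on the same geometries ωB97M-V/def2-TZVP gives -29.7 kcal/mol.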